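Which atoms change partners in this step, and what margin do I keep on a further step of its kind?

Let us begin with the groups that sit at the reacting atoms in the drawing: `CC(C)C/[C:9](=[CH:1]/[CH-:6][N+:7](C)=[CH2:4])[CH3:3]>>CC(C)C[C:9](/[CH:1]=[CH:6]\[N:7](C)[CH3:4])=[CH2:3]`. As drawn, from left to right, this step is a [1,6] shift of hydrogen from a methyl group, cis to the dipole on the far carbon of the vinyl group, to the methylene end of a vinyl azomethine ylide, giving an N-methyl-1-aminodiene.

On the left stands an uncharged molecule that carries two formal charges, the negative one on C6 and the positive one on N7. C4 is a methylene carbon doubly bonded to N7, and N7 also bears a methyl group. C6 bears one hydrogen and links N7 to C1, which bears one hydrogen as well. C1 is doubly bonded to C9. C9 carries an isobutyl group and the methyl carbon C3, and H3 is one of the three hydrogens on C3.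

On the right stands the diene, with no formal charge: C3, C9, C1 and C6 form its four-carbon chain, and the amine nitrogen N7 sits on C6. N7 now holds two methyl groups, and C4 is one of them.

H3 passes from C3 to C4: H3-C4 is the new bond and H3-C3 is lost. C3-C9 rises to a double bond, and C1-C6 rises to a double bond. C9-C1 drops to a single bond, and N7-C4 drops to a single bond.

A reaction energy is the difference between the reactant and the product, each at its lowest located minimum; the energies are electronic, in the gas phase; the geometries come from B3LYP-D3(BJ)/def2-SVP and stay the same at both levels. This step's reaction energy is -20.8 kcal/mol at M06-2X/def2-TZVP and -23.1 kcal/mol at ωB97M-V/def2-TZVP; that is a shift of -2.3 kcal/mol. Over 127 counted steps of this class, the median shift is -1.7 kcal/mol and eight of ten fall between -2.6 kcal/mol and -1.0 kcal/mol; this step, one of those counted, lies inside that span. With a further step of this class in hand, its reaction energy at M06-2X/def2-TZVP less 1.7 kcal/mol stands for the one at ωB97M-V/def2-TZVP, usually to within 0.9 kcal/mol, as far as that span reaches from the median; what the margin covers is the shift's spread among the counted steps, not the error of either level; the margin, 0.9 kcal/mol, is more than half of the median's 1.7 kcal/mol: the rule tells which way the reaction energy shifts rather than by how much. This step by the rule: -20.8 kcal/mol less 1.7 kcal/mol comes to -22.5 kcal/mol, where ωB97M-V/def2-TZVP gives -23.1 kcal/mol; the difference, 0.6 kcal/mol, is inside the margin; taken over unchanged, the value at M06-2X/def2-TZVP would lie 2.3 kcal/mol from the one at ωB97M-V/def2-TZVP.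

How often such an estimate holds was counted on some computed cases of the class; for further cases it may hold less often.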